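Start with what the drawing gives you, the groups on and next to the reacting atoms: `COC(=O)[C@:6]12[C@H](SC)C[C@H:9]([CH:5]=[N:7]1)[N:8]=[N:4]2>>COC(=O)[C:6]1=[N:7][CH:5]=[CH:9]C[C@H]1SC.[N:8]#[N:4]`. As drawn, from left to right, this step is a retro-Diels-Alder loss of dinitrogen from the bicyclic adduct of an azine and an alkene. What sits on C6? A methyl ester group, bound through its carbonyl carbon, plus N7, N4 and a ring carbon that carries a methylsulfanyl group and one hydrogen. And on C9? One hydrogen, C5, N8 and a methylene carbon, the link back to that sulfur-bearing carbon. You can read the reactant as a bicycle with C6 and C9 at the bridgeheads and three bridges of two atoms each: N4 and N8 joined by a double bond, N7 and C5 joined by a double bond, and the methylene with the sulfur-bearing carbon. What stands on the other side? Two molecules. One is dinitrogen, made of N4 and N8. The other is a single ring of six atoms, five carbons and one nitrogen. Which bonds are gone? C6-N4 breaks and N8-C9 breaks. Which are new? No two atoms are newly joined; the changes lie in bond order. N4-N8 rises to a triple bond, C6-N7 rises to a double bond, C9-C5 rises to a double bond, and C5-N7 drops to a single bond. The geometries come from B3LYP-D3(BJ)/def2-SVP and stay the same at both levels; reaction energies are differences between the separate, relaxed molecules of the two sides; electronic energies in the gas phase are used throughout. This step's reaction energy is -36.1 kcal/mol at B3LYP-D3(BJ)/def2-SVP and -38.0 kcal/mol at ωB97M-V/def2-TZVP, a shift of -1.9 kcal/mol. For this class (538 counted steps), the shift has a median of -3.1 kcal/mol, eight of ten from -3.6 kcal/mol to -2.4 kcal/mol; this step, one of those counted, lies over that span. With a further step of this class in hand, the class's rule gives its reaction energy at ωB97M-V/def2-TZVP as the one at B3LYP-D3(BJ)/def2-SVP less 3.1 kcal/mol, give or take 0.7 kcal/mol, that span's farthest reach from its median; what the margin covers is the shift's spread among the counted steps, not the error of either level. Worked on this step, -36.1 kcal/mol less 3.1 kcal/mol makes -39.2 kcal/mol; at ωB97M-V/def2-TZVP the calculation gives -38.0 kcal/mol; 1.2 kcal/mol apart, outside the margin.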